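`C[C:8](C)=[N+:2]=[N-:4].C/[CH:3]=[CH:1]/C`

What does exchanging the methyl group on C1 of the alkene for a nitro group do to the cycloaddition of `C[C:8](C)=[N+:2]=[N-:4]`, at the barrier and at the transition state? C8 of the diazo compound carries two methyl groups and is bonded to N2, which is bonded to the terminal N4. In `C/[CH:3]=[CH:1]/C` the alkene carbons C3 and C1 each carry a methyl group; in `C/[CH:3]=[CH:1]/[N+](=O)[O-]` C3 carries its methyl group and C1 carries the nitro group. C8-C3 forms and N4-C1 forms, so a ring of five atoms closes. The group that is exchanged sits on C1, an atom that gains a bond.

The forecaster reasoned that the two methyl groups on C8 would push electron density into the dipole and make its carbon end strongly nucleophilic. It expected the alkene with two methyl groups to be electron-rich, with a large gap between the dipole's filled orbital and the alkene's empty orbital and a sluggish reaction. The forecaster thought that the nitro group would sharply lower the alkene's empty orbital and that C8 would find a much better partner at C3. The forecaster concluded that the nitro member would have the lower barrier by a clear gap.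

The level is ωB97M-V/def2-TZVP//B3LYP-D3(BJ)/def2-SVP in the gas phase and the energies are given in electronic energy, unless something else is named; a barrier is counted from the separated molecules. On the choice between the members, the blind forecast that the nitro member would have the lower barrier holds: the barrier in electronic energy above the separated molecules at ωB97M-V/def2-TZVP//B3LYP-D3(BJ)/def2-SVP in the gas phase for the methyl member, 15.3 kcal/mol, is higher than that for the nitro member, 6.0 kcal/mol. The blind forecast of 7.5 kcal/mol for the gap by which the nitro member would lie below the other, both barriers taken in electronic energy above the separated molecules at ωB97M-V/def2-TZVP//B3LYP-D3(BJ)/def2-SVP in the gas phase, came out 1.8 kcal/mol too small, which counts as a hit. With the nitro group on C1, the barrier in electronic energy above the separated molecules at ωB97M-V/def2-TZVP//B3LYP-D3(BJ)/def2-SVP in the gas phase of the nitro member lies 9.3 kcal/mol below that of the methyl member.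

Now to the transition state of each member. By bond order is meant the Wiberg bond order in the IAO basis, at B3LYP-D3(BJ)/def2-SVP. The varied group sits on C1. The next bond to ask about is N4-C1. The share of its change in bond order that N4-C1 has made at the transition state of the methyl member, 31%, is larger than that at the transition state of the nitro member, 22%. The other new bond closes at C3. The share of its change in bond order that C8-C3 has made at the transition state of the nitro member, 40%, is larger than that at the transition state of the methyl member, 34%. Within each member, at the transition state of the methyl member, C8-C3 and N4-C1 are about equally far along, and at the transition state of the nitro member, N4-C1 is less advanced than C8-C3. Taking the pair, the mean share of their change in bond order that the two forming bonds have made at the transition state of the methyl member, 32%, and that at the transition state of the nitro member, 31%, are about the same. The transition state is early in both members. For the evenness of the change, the synchronicity at the transition state of the nitro member, 0.71, is smaller than that at the transition state of the methyl member, 0.96. At the end of the step, the reaction energy in electronic energy between the separate, relaxed molecules of the two sides at ωB97M-V/def2-TZVP//B3LYP-D3(BJ)/def2-SVP in the gas phase for the methyl member, -42.9 kcal/mol, is lower than that for the nitro member, -38.7 kcal/mol. Finally, the barrier in electronic energy above the separated molecules at B3LYP-D3(BJ)/def2-SVP in the gas phase for the methyl member, 12.2 kcal/mol, is higher than that for the nitro member, 2.6 kcal/mol.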